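Straight off the drawing of `O=C1CC[N+:8](=[CH2:6])[N-:1]1.CC(=O)N[CH:5]=[CH2:3]>>CC(=O)N[C@H:5]1[CH2:6][N:8]2CCC(=O)[N:1]2[CH2:3]1`: on the alkene, C5 carries the acetamido group and one hydrogen, and C3 is a methylene end; on the ring partner, N1 sits next to the ring carbonyl carbon, and C6 is a methylene end on N8. As drawn, from left to right, this step is a 1,3-dipolar cycloaddition of an azomethine imine to an alkene. The azomethine imine is a five-membered ring of N1, N8, two methylene carbons and the carbonyl carbon. N8 carries the formal plus charge and a double bond out of the ring to C6, and N1 carries the formal minus charge. The alkene partner brings the C5-C3 double bond, with the acetamido group joined to C5 through its nitrogen. Two bonds form: C6-C5 and N1-C3. C6-N8 drops to a single bond, and C5-C3 drops to a single bond. The product has a new five-membered ring through C5, C6, N8, N1 and C3, fused to the old ring at the nitrogen-nitrogen bond; both formal charges are gone, and C5 is a stereocentre bearing the acetamido group. Geometries from B3LYP-D3(BJ)/def2-SVP; on them electronic energies in the gas phase, barriers from the separated molecules. At M06-2X/def2-TZVP this step's barrier is 12.5 kcal/mol, at ωB97M-V/def2-TZVP 11.6 kcal/mol: a move by -0.9 kcal/mol. The median move among 339 steps of its class computed alike is -0.7 kcal/mol; eight of ten are found in the span from -1.2 kcal/mol to -0.1 kcal/mol: this step lies inside that span. For a next step of this class computed alike, add the class's median to its barrier at M06-2X/def2-TZVP and allow 0.6 kcal/mol either way for the barrier at ωB97M-V/def2-TZVP: the sum lay that near in eight of ten or more of the steps counted. Taken as it is, this step's barrier at M06-2X/def2-TZVP misses the one at ωB97M-V/def2-TZVP by 0.9 kcal/mol; with the median added it reads 11.8 kcal/mol and misses by 0.2 kcal/mol: within the allowance. This step is one of the 339 steps counted.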